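`NC(N)[C:7]12[O:9]C[CH:3]1[O:1]2`

Let us start with the bonds. In this step C3-O9 forms, while C3-O1 breaks and C7-O9 breaks. The fourth bond on your list is C7-O1, which rises to a double bond.

Look at the starting molecule, `NC(N)[C:7]12[O:9]C[CH:3]1[O:1]2`. C7 carries the diaminomethyl group and is bonded to both oxygens, O9 and O1. C3 is bonded to C7 and to O1, and a methylene group links C3 to O9. Now look at what comes out, `NC(N)[C:7](=[O:1])[CH:3]1C[O:9]1`. O1 has become the oxygen of a carbonyl group on C7, and O9 has changed partners: it now sits on C3 and closes a ring of three atoms with the methylene carbon. What do you see, then? The two oxygens swap roles across the C7-C3 bond, which itself stays.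

Which atoms take part at the saddle point? C3, C7, O1 and O9, and there the reacting atoms form a ring of four atoms.

The saddle point and the minima on both sides of it were optimised at B3LYP-D3(BJ)/def2-SVP, and every other level here is a single point on those structures. That leaves you two questions. How high is the barrier of this step, and how does the number differ from one level to the next?

A convention comes before any energy: energies are given in electronic energy at B3LYP-D3(BJ)/def2-SVP in the gas phase, unless something else is named, and a barrier is counted from the minimum at the reactant end of the path.

At the level of the geometries the climb comes out as a 44.2 kcal/mol barrier in electronic energy above the minimum at the reactant end of the path at B3LYP-D3(BJ)/def2-SVP in the gas phase. Across the whole step you find a reaction energy of -23.6 kcal/mol in electronic energy between the minima at the two ends of the path at B3LYP-D3(BJ)/def2-SVP in the gas phase.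

Now take the next name on the list. The single points yield a 56.0 kcal/mol barrier in electronic energy above the minimum at the reactant end of the path at M06-2X/def2-TZVP//B3LYP-D3(BJ)/def2-SVP in the gas phase. How does that stand beside the starting value? Set against B3LYP-D3(BJ)/def2-SVP, M06-2X/def2-TZVP//B3LYP-D3(BJ)/def2-SVP raises the barrier, counted from the minimum at the reactant end of the path, by 11.8 kcal/mol, both in electronic energy in the gas phase. For the two ends of the path the same single points give a reaction energy of -21.1 kcal/mol in electronic energy between the minima at the two ends of the path at M06-2X/def2-TZVP//B3LYP-D3(BJ)/def2-SVP in the gas phase.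

One level remains. Here the step has a 50.6 kcal/mol barrier in electronic energy above the minimum at the reactant end of the path at ωB97M-V/def2-TZVP//B3LYP-D3(BJ)/def2-SVP in the gas phase, and with it comes a reaction energy of -20.4 kcal/mol in electronic energy between the minima at the two ends of the path at ωB97M-V/def2-TZVP//B3LYP-D3(BJ)/def2-SVP in the gas phase. And the shift? Set against B3LYP-D3(BJ)/def2-SVP, ωB97M-V/def2-TZVP//B3LYP-D3(BJ)/def2-SVP raises the barrier, counted from the minimum at the reactant end of the path, by 6.4 kcal/mol, both in electronic energy in the gas phase.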